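`C[C:5]#[N+:4][CH-:1][C:8](Oc1ccccc1)=[CH2:2]>>C[C:5]1=[N:4][CH:1]=[C:8](Oc2ccccc2)[CH2:2]1`

`COC(=O)O[C:8](=[CH2:2])[CH-:1][N+:4]#[C:5]C>>COC(=O)O[C:8]1=[CH:1][N:4]=[C:5](C)[CH2:2]1`

The pair shown is made of two reactions of a single class: each time, from left to right as drawn, a 1,5-electrocyclisation of a C-vinyl nitrile ylide.

The single change between the two structures is the group on C8: a phenoxy group in the phenoxy member, a methoxycarbonyloxy group in the methoxycarbonyloxy member. The left-hand side of each reaction is an open chain with formal charges on two atoms: C5 bears a methyl group and is triply bonded to the positively charged N4, N4 is joined to the negatively charged C1, C1 is joined to C8, and C8 is doubly bonded to the methylene end C2. The right-hand side is a five-membered ring without formal charges. The ring runs through C5, N4, C1, C8 and C2, and the new bond C5-C2 closes it. C5-N4, a triple bond on the left-hand side, is a double bond on the right-hand side. C8-C2 drops to a single bond, and C1-C8 rises to a double bond. As drawn, no pair of atoms bonded on the left-hand side is left unbonded on the right-hand side. On both sides the changed group is attached through its oxygen atom directly to C8, an atom whose bonds change and which is next to C2, one end of the new bond. That oxygen bears a phenyl ring in the phenoxy member and a carbonyl carbon carrying a methoxy group in the methoxycarbonyloxy member; these atoms lie further off.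

Both reaction energies are defined alike: the difference between the reactant and the product, each at its lowest located minimum, with the left-hand side subtracted; a difference of 1.0 kcal/mol or less is too close to call; above that, the lower reaction energy is the more negative or less positive one; the four reaction energies are computed at B3LYP-D3(BJ)/def2-SVP for the gas phase; the same structures, optimised at B3LYP-D3(BJ)/def2-SVP, are used for both kinds of energy, and the harmonic frequencies come from that level; the conditions behind a free energy are an ideal gas at 1 atm for each molecule, and 298.15 K. In electronic energy the phenoxy member shows a reaction energy of -38.9 kcal/mol, the methoxycarbonyloxy member one of -39.9 kcal/mol; the two differ by 1.0 kcal/mol: too close to call. For the reaction energy in free energy the calculation returns -34.8 kcal/mol for the phenoxy member and -36.0 kcal/mol for the methoxycarbonyloxy member; the methoxycarbonyloxy member's reaction energy is the lower of the two, by 1.2 kcal/mol. Run the methoxycarbonyloxy member's reaction forwards and the phenoxy member's backwards, on paper: the energy of that exchange is the methoxycarbonyloxy member's reaction energy less the phenoxy member's. The step from electronic energy to free energy changes the reaction energy of the phenoxy member by +4.1 kcal/mol and that of the methoxycarbonyloxy member by +3.9 kcal/mol; with its sign, the difference is -1.0 kcal/mol before and -1.2 kcal/mol after the change, 0.2 kcal/mol apart. From 98 reactions of this class 112 pairs were formed and counted: a pair's difference changes by a median of 0.6 kcal/mol, against 3.9 kcal/mol for a reaction energy alone, both as sizes; in eight pairs out of ten the change is 1.1 kcal/mol or less; a lower member is named in electronic energy in 81 pairs; in free energy that member stays lower in 78, gives way in none, and the call is too close in 3; the pairs counted for the class include this pair. Looking ahead to the next pair of this class, the difference in electronic energy serves as the estimate in free energy, to within 1.1 kcal/mol eight times out of ten; of the 81 ranked pairs the ranking survives in 78; a difference changes by 0.6 kcal/mol in the median, a reaction energy on its own shifts by 3.9 kcal/mol: at least twice as much; the accuracy of the harmonic treatment is not what these counts test. This pair's own difference changes by 0.2 kcal/mol between the two settings, within the rule's 1.1 kcal/mol; no ranking can be given in electronic energy; in free energy the methoxycarbonyloxy member is the lower.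

How often such an estimate holds was counted on some computed cases of the class; for further cases it may hold less often.

With the geometries unchanged, a better level, ωB97M-V/def2-TZVP, gives electronic reaction energies of -47.1 kcal/mol for the phenoxy member and -47.9 kcal/mol for the methoxycarbonyloxy member.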